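`C/[N+:1]([CH2-:4])=[CH:8]/[C:6](C)=O.CC[C:2]#[CH:7]`

If the acetyl group on C8 of this ylide is swapped for a vinyl group, what happens to the barrier of its addition to the alkyne?

Let us begin with what the drawings show. The acetyl partner is `C/[N+:1]([CH2-:4])=[CH:8]/[C:6](C)=O` and the vinyl partner is `C=C/[CH:8]=[N+:1](/C)[CH2-:4]`. In both, N1 carries a methyl group and C4 is a bare methylene end, and the only difference is the group on C8. The alkyne is `CC[C:2]#[CH:7]`, with a hydrogen on C7 and an ethyl group on C2. The drawn reaction of the acetyl partner is `C/[N+:1]([CH2-:4])=[CH:8]/[C:6](C)=O.CC[C:2]#[CH:7]>>CC[C:2]1=[CH:7][C@@H:8]([C:6](C)=O)[N:1](C)[CH2:4]1`. Two bonds form, C8-C7 and C4-C2, and a five-membered ring closes. The varied group therefore sits directly on an atom that gains a bond.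

Before any calculation, here is how a forecaster looked at these structures. The forecaster assumed that an alkyne with only an ethyl group would be neither strongly electron-poor nor electron-rich. It reasoned that the filled orbital of the ylide would push into the empty orbital of the alkyne. It judged that the group on C8 would decide how nucleophilic the ylide was. The acetyl group was expected to drag negative charge onto its oxygen and to lower that filled orbital. The vinyl group was expected to conjugate too, but it would neither withdraw charge nor lower the orbital. The forecaster concluded that the vinyl member would have the lower barrier, by a moderate margin.

The setting, unless another is named: electronic energy, ωB97M-V/def2-TZVP//B3LYP-D3(BJ)/def2-SVP, the gas phase; a barrier is measured from the separated molecules. The blind forecast that the vinyl member would have the lower barrier holds: the barrier in electronic energy above the separated molecules at ωB97M-V/def2-TZVP//B3LYP-D3(BJ)/def2-SVP in the gas phase for the vinyl member, 2.8 kcal/mol, is lower than that for the acetyl member, 7.5 kcal/mol. On the size of the gap, the blind forecast of 2.5 kcal/mol for the gap by which the vinyl member would lie below the other, both barriers taken in electronic energy above the separated molecules at ωB97M-V/def2-TZVP//B3LYP-D3(BJ)/def2-SVP in the gas phase, came out 2.2 kcal/mol too small. Set side by side, the barrier in electronic energy above the separated molecules at ωB97M-V/def2-TZVP//B3LYP-D3(BJ)/def2-SVP in the gas phase of the vinyl member lies 4.7 kcal/mol below that of the acetyl member. Beside that pair stands another: the barrier in electronic energy above the separated molecules at B3LYP-D3(BJ)/def2-SVP in the gas phase for the vinyl member, 0.9 kcal/mol, is lower than that for the acetyl member, 4.4 kcal/mol.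

Now let us look at the two transition states. The bond orders are of Wiberg's kind, in the IAO basis and the charges are IAO charges, at B3LYP-D3(BJ)/def2-SVP. As for the place on the path, the transition state is early in both members. The two members are about the same in the mean share of their change in bond order that the two forming bonds have made, the charge on C2 and the synchronicity, all at the transition state.

Next come the individual atoms. The varied group stands on C8, at one end of the new bond C8-C7, so we start there: the charge on C8 at the transition state of the vinyl member, -0.12 e, is more positive than that at the transition state of the acetyl member, -0.19 e. At the other end of that bond sits C7, and here the charge on C7 at the transition state of the acetyl member, -0.25 e, is more positive than that at the transition state of the vinyl member, -0.28 e. Then we turn to the methylene end, where C4 meets C2 in the second new bond: the charge on C4 at the transition state of the vinyl member, -0.28 e, is more negative than that at the transition state of the acetyl member, -0.21 e.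

Where the step ends is worth a look too: the reaction energy in electronic energy between the separate, relaxed molecules of the two sides at ωB97M-V/def2-TZVP//B3LYP-D3(BJ)/def2-SVP in the gas phase for the acetyl member, -71.0 kcal/mol, is higher than that for the vinyl member, -81.7 kcal/mol.

Which charge at the transition state goes with the barrier in this pair?

In this pair the lower barrier in electronic energy above the separated molecules at ωB97M-V/def2-TZVP//B3LYP-D3(BJ)/def2-SVP in the gas phase goes with the more negative charge on C4 at the transition state.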